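You ask: what happens when this imine meets this amino alcohol, and how far does its barrier depend on the way it is computed?

Start with the groups on and next to the reacting atoms, as drawn in `[H]/[N:1]=[CH:6]/C.C[CH:2]([OH:3])[CH2:4]N>>C[CH:2]=[O:3].C[CH:6]([NH2:1])[CH2:4]N`. What is called its class here: steps of two public data sets, computed anew, whose bonds form, break and change in order between the same elements and in the same pattern as this one's.

The imine, `[H]/[N:1]=[CH:6]/C`, has a double bond between N1 and C6. N1 bears one hydrogen, and C6 bears one hydrogen and a methyl group. The amino alcohol, `C[CH:2]([OH:3])[CH2:4]N`, has a chain of three carbons. C2 bears a methyl group, one hydrogen, the hydroxyl oxygen O3 and the methylene carbon C4. O3 bears H3, and C4 bears an amino group beside its two hydrogens. Neither molecule has a ring, and neither has a formal charge.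

Now compare the two sides of the arrow. The carbon chain of the alcohol is cut: C4-C2 breaks. C4 keeps its amino group and finds a new partner in the imine carbon, as C6-C4 forms. H3 changes hands as well: H3-O3 breaks and N1-H3 forms. C2-O3 rises to a double bond, and C6-N1 drops to a single bond. All six changes belong to the same step. At the saddle point, the reacting atoms N1, C6, C4, C2, O3 and H3 form a ring of six atoms.

On the right stand two new molecules. One is acetaldehyde, `C[CH:2]=[O:3]`, with its new carbonyl group between C2 and O3. The other is a diamine, `C[CH:6]([NH2:1])[CH2:4]N`, in which C6 now bears C4 and an amino group built on N1.

Both barriers are electronic energies in the gas phase, counted from the separated molecules, on geometries from B3LYP-D3(BJ)/def2-SVP. This step's barrier is 68.0 kcal/mol at M06-2X/def2-TZVP and 69.0 kcal/mol at ωB97M-V/def2-TZVP: it moves by +1.0 kcal/mol. The class's own record, 130 steps computed alike: a median move of +0.6 kcal/mol, eight of ten from -0.6 kcal/mol to +1.4 kcal/mol: this step lies inside that span. What to allow for on a next step of this class computed alike: 1.2 kcal/mol around the barrier at M06-2X/def2-TZVP with the class's median added, as in eight of ten or more of these steps. This step's own sum, 68.6 kcal/mol, misses its barrier at ωB97M-V/def2-TZVP by 0.4 kcal/mol: within the allowance; with nothing added the two barriers lie 1.0 kcal/mol apart; this step is one of the 130 steps counted.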